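Start with the drawing of the phenyl member: `c1ccc(-[c:3]2o[cH:4][cH:1][cH:6]2)cc1.FC(F)C[CH:8]=[O:9]>>FC(F)C[C@@H:8]1[C@H:4]2O[C@:3](c3ccccc3)([CH:6]=[CH:1]2)[O:9]1`. The furan ring `c1ccc(-[c:3]2o[cH:4][cH:1][cH:6]2)cc1` carries the phenyl group on C3, the ring carbon next to the ring oxygen. C4, the other ring carbon bonded to that oxygen, bears only a hydrogen. In the aldehyde `FC(F)C[CH:8]=[O:9]`, the carbonyl carbon C8 is double-bonded to O9 and carries a difluoroethyl chain. The ethyl member has the same aldehyde and the same ring, with an ethyl group on C3 in place of the phenyl group: `CC[c:3]1o[cH:4][cH:1][cH:6]1.FC(F)C[CH:8]=[O:9]>>CC[C@:3]12O[C@H:4]([CH:1]=[CH:6]1)[C@H:8](CC(F)F)[O:9]2`. Two bonds form in both reactions, C4-C8 and C3-O9. C1-C6 rises to a double bond, and C8-O9 drops to a single bond. The group that varies sits directly on C3, an atom that takes on a new bond.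

The forecaster reasoned that C4 would attack C8 first and that positive charge would build on C3, shared with the ring oxygen. It reasoned that a phenyl group should spread that charge by conjugation, whereas an ethyl group could offer only weak release. The forecaster thought that phenyl would lose its conjugation with the ring as C3 changed shape, and it judged that this loss would count for less than the help with the charge. The forecaster concluded that the phenyl member would have the lower barrier by a definite margin.

Here the level is ωB97M-V/def2-TZVP//B3LYP-D3(BJ)/def2-SVP in the gas phase, energies are told in electronic energy and a barrier is measured from the separated molecules, save where something else is named. The members are compared by their endo transition states, and the exo ones are left out. The blind forecast that the phenyl member would have the lower barrier does not hold: the barrier in electronic energy above the separated molecules at ωB97M-V/def2-TZVP//B3LYP-D3(BJ)/def2-SVP in the gas phase for the ethyl member, 20.9 kcal/mol, is lower than that for the phenyl member, 22.7 kcal/mol. On the size of the gap, the blind forecast of 1.5 kcal/mol for the gap by which the phenyl member would lie below the other, both barriers taken in electronic energy above the separated molecules at ωB97M-V/def2-TZVP//B3LYP-D3(BJ)/def2-SVP in the gas phase, came out 3.3 kcal/mol too large. Taken member against member, the barrier in electronic energy above the separated molecules at ωB97M-V/def2-TZVP//B3LYP-D3(BJ)/def2-SVP in the gas phase of the phenyl member lies 1.8 kcal/mol above that of the ethyl member.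

Now to the transition state of each member, one new bond at a time. Charges are IAO charges and bond orders are Wiberg bond orders in the IAO basis, at B3LYP-D3(BJ)/def2-SVP. The changed group stands on C3. The bond to ask about there is C3-O9. The optimised structures show 1.76 Å for C4-C8 and 2.06 Å for C3-O9 at the transition state of the phenyl member, beside 1.82 Å for C4-C8 and 2.05 Å for C3-O9 at the transition state of the ethyl member. The two members are about the same in the C3-O9 distance, the charge on C4, the charge on C3, the charge on C8 and the charge on O9, all at the transition state. At the other new bond, C4-C8 at the transition state of the phenyl member, 1.76 Å, is shorter than that bond at the transition state of the ethyl member, 1.82 Å. Within each member, C4-C8 is further along than C3-O9 at the transition state of the phenyl member, and at the transition state of the ethyl member, C3-O9 is less advanced than C4-C8. The transition state is central in both members.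

Now the far end of the step: the reaction energy in electronic energy between the separate, relaxed molecules of the two sides at ωB97M-V/def2-TZVP//B3LYP-D3(BJ)/def2-SVP in the gas phase for the ethyl member, -2.8 kcal/mol, is lower than that for the phenyl member, 1.1 kcal/mol. The pair also carries a second set of barriers: the barrier in electronic energy above the separated molecules at B3LYP-D3(BJ)/def2-SVP in the gas phase for the ethyl member, 18.4 kcal/mol, is lower than that for the phenyl member, 21.1 kcal/mol.

Does the C4-C8 distance at the transition state go along with the barrier in this pair?

In this pair the lower barrier in electronic energy above the separated molecules at ωB97M-V/def2-TZVP//B3LYP-D3(BJ)/def2-SVP in the gas phase goes with the longer C4-C8 distance at the transition state.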